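On seeing `O[CH:2]1[O:8][C:9]1(O)[OH:1]` beside `O[CH:2]([OH:1])[C:9](O)=[O:8]`, the forecaster thought of a hydroxyl group that migrates from one ring carbon to the other. The drawn structures say this much. The reactant is a ring of three atoms, C2, O8 and C9. C9 carries two hydroxyl groups, one of them with O1, and C2 carries one hydroxyl group and a hydrogen. In the product the ring is gone, O1 stands on C2, and O8 is doubly bonded to C9 in a carboxylic acid group. C2-O8 breaks, C9-O1 breaks, and C2-O1 forms.

How would these changes hang together? The forecaster pictured all of them happening in a single event. It reasoned that the lone pairs of O8 would push O1 off C9 as O8 swings out and takes on double-bond character. The forecaster argued that the hydroxyl group on C2 could support positive charge arising at that carbon, so that C2 should be open to the incoming oxygen.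

How high should the climb be? The forecaster expected the opening of the ring and the new carbonyl group to make the step run to lower energy. It reasoned that two bonds must be given up against one that is made, and that the migrating oxygen would have to bridge both carbons in a tight triangle. The forecaster concluded that the barrier should be neither small nor extreme.

What should the saddle point look like? The forecaster expected both breaking bonds to be stretched beyond ordinary single bonds yet not cleaved, and it guessed the same length for each. The forecaster judged that breaking and making would be in balance in the bridged arrangement, so it expected a central transition state.

Now the optimised structures. The reacting atoms at the saddle point form a ring of four atoms, C2, O8, C9 and O1. The ring bond comes up for inspection at once: the reactant minimum has C2-O8 at 1.44 Å at the reactant end of the path, and the saddle point has C2-O8 at 2.28 Å at the transition state. The forecast of 1.95 Å for C2-O8 came out 0.33 Å too short.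

The next question is how much the migrating oxygen has let go of its old carbon. The geometry starts with C9-O1 at 1.36 Å at the reactant end of the path and reaches C9-O1 at 1.55 Å at the transition state. For this bond, the forecast of 1.95 Å for C9-O1 came out 0.40 Å too long.

Where is O1 with respect to its new partner? The saddle point shows C2-O1 at 2.12 Å, and the finished product has C2-O1 at 1.39 Å at the product end of the path.

Lengths are one gauge of a bond; bond orders are another. A word on terms: by bond order is meant the Wiberg bond order in the IAO basis, by charge the IAO charge, at B3LYP-D3(BJ)/def2-SVP. Counted this way, C2-O8 has made 83% of its change in bond order at the transition state, while C9-O1 has made 37% of its change in bond order. For the new bond, C2-O1 has made 28% of its change in bond order. Breaking, chiefly of the ring bond, thus runs ahead of making, whereas the forecaster had expected a balance. The sequence is also settled for the ring bond: along the path C2-O8 changes before C9-O1, and along the path C2-O8 changes before C2-O1. The bond from C9 to the former ring oxygen shows a C9-O8 bond order of 1.40 at the transition state.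

How do these shares combine into a place for the saddle point on the path? In the calculation, on average the three forming and breaking bonds stand at 49% of their change in bond order. On the question of position, the blind forecast that the transition state would be central holds: the transition state is central.

What remains is the energy. The convention comes ahead of the number: the level is ωB97M-V/def2-TZVP//B3LYP-D3(BJ)/def2-SVP in the gas phase and the energies are given in electronic energy, unless something else is named; a barrier is counted from the minimum at the reactant end of the path. Across the whole step the computation finds a reaction energy of -28.3 kcal/mol in electronic energy between the minima at the two ends of the path at ωB97M-V/def2-TZVP//B3LYP-D3(BJ)/def2-SVP in the gas phase. The climb to the four-atom ring comes out as a 39.5 kcal/mol barrier in electronic energy above the minimum at the reactant end of the path at ωB97M-V/def2-TZVP//B3LYP-D3(BJ)/def2-SVP in the gas phase. The blind forecast of 27.0 kcal/mol for the barrier in electronic energy above the minimum at the reactant end of the path at ωB97M-V/def2-TZVP//B3LYP-D3(BJ)/def2-SVP in the gas phase came out 12.5 kcal/mol too low.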